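`C=[CH:2][CH:9](O)[CH2:5][C:7](=O)NN`

Which atoms make up the ring in which the bonds change? At the saddle point the reacting atoms C2, C9, C5 and C7 form a ring of four atoms, and the reaction as drawn is `C=[CH:2][CH:9](O)[CH2:5][C:7](=O)NN>>O[CH:9]=[CH2:5].C=[CH:2][C:7](=O)NN`. In this step, as in every member of its class, a carbon-carbon bond forms, two carbon-carbon bonds break and a carbon-carbon single bond becomes a double bond; the members are steps that start from one molecule, all from two public data sets and recomputed here. In the steps of one class the same bonds change and the same ones share an atom; the members have at most 10 non-hydrogen atoms.

What does the starting molecule carry at these atoms? The reactant `C=[CH:2][CH:9](O)[CH2:5][C:7](=O)NN` is an open chain of five carbons. C2 bears one hydrogen, is joined by a double bond to a terminal methylene carbon, and is bonded to C9. C9 bears a hydroxyl group and one hydrogen and is bonded to C5, a methylene carbon. C5 is bonded to C7, the carbonyl carbon of a hydrazide group: C7 carries the carbonyl oxygen and a nitrogen, and that nitrogen carries a second nitrogen.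

Which bonds change between these atoms? C7-C2 forms. C9-C2 breaks, and C5-C7 breaks. C9-C5 rises to a double bond.

What is new in the products? The carbonyl carbon C7 now bears C2 directly, in `C=CC(=O)NN`, a hydrazide with a vinyl group on its carbonyl carbon. The second molecule, `[CH2:5]=[CH:9]O`, is an enol: its new double bond joins C5 to C9, and C9 bears the hydroxyl group.

In this class one molecule passes through the saddle point; its barriers here are measured from the minimum at the reactant end of the path, at B3LYP-D3(BJ)/def2-SVP, on that level's own geometries and harmonic frequencies, the gas ideal at 1 atm, 298.15 K. From electronic to Gibbs free energy a barrier adds three changes: zero-point energy, thermal enthalpy, and entropy times minus the temperature.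

This step's barrier goes from 86.2 kcal/mol in electronic energy to 83.4 kcal/mol in free energy: by -2.8 kcal/mol. 406 steps counted for the class: a median correction of -2.1 kcal/mol, four in five between -3.5 kcal/mol and -1.0 kcal/mol; this step's correction lies inside that range.

For a further step of the class: its electronic barrier less 2.1 kcal/mol, margin 1.4 kcal/mol: enough in at least four of five counted steps. What the median correction gives here, 84.1 kcal/mol, misses the computed 83.4 kcal/mol by 0.7 kcal/mol: inside the margin.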